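Look at what sits around the reacting atoms in `C/[C:4](=[N:1]/O)[C:6](=[O:7])[NH2:3]>>C[C:4]([N:1](O)[NH2:3])=[C:6]=[O:7]`. On the left you have one molecule, an oxime and a primary amide in the same chain: C4 carries a methyl group and is double-bonded to N1, N1 carries a hydroxyl group, and the carbonyl carbon C6, next to C4, bears O7 and the amino nitrogen N3. The steps of one class all share one pattern of changing bonds between the same elements; in this step a nitrogen-nitrogen bond forms, a carbon-nitrogen bond breaks, a carbon-carbon single bond becomes a double bond and a carbon-nitrogen double bond becomes a single bond; the members are steps that start from one molecule, taken from a public data set and computed anew. In the steps of one class the same bonds change and the same ones share an atom; the members have at most 9 non-hydrogen atoms.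

Which atoms take part? Start at N3, the amide nitrogen with its two hydrogens. C6-N3 breaks, and N3-N1 forms. In the reactant, C6 and C4 stand between these two nitrogens, and the amino group passes from the carbonyl carbon to the oxime nitrogen. What happens to the chain between them? C4-N1 drops to a single bond, and C6-C4 rises to a double bond. At the saddle point N1, C4, C6 and N3 form a ring of four atoms, and O7 lies outside it. What is new in the product? A ketene unit, with C4 double-bonded to C6 and C6 to O7; C4 now holds the methyl group and N1, and N1 holds the hydroxyl group and the amino group.

Geometries from B3LYP-D3(BJ)/def2-SVP; on them electronic energies in the gas phase, barriers from the minimum at the reactant end of the path. From B3LYP-D3(BJ)/def2-SVP to ωB97M-V/def2-TZVP this step's barrier goes from 89.2 kcal/mol to 90.7 kcal/mol: by +1.5 kcal/mol. That move has a median of +2.0 kcal/mol in its class (67 steps computed alike) and runs from -0.9 kcal/mol to +4.8 kcal/mol in eight of ten: this step lies inside that span. A median move of +2.0 kcal/mol is less than the scatter around it: the allowance counts for more than the median; for a next step of this class computed alike, add the class's median to its barrier at B3LYP-D3(BJ)/def2-SVP and allow 2.9 kcal/mol either way for the barrier at ωB97M-V/def2-TZVP: it held in eight of ten or more of these steps. 1.5 kcal/mol is this step's miss with nothing added, 0.5 kcal/mol its miss with the median added (89.2 kcal/mol gives 91.2 kcal/mol, against 90.7 kcal/mol at ωB97M-V/def2-TZVP); the second is within the allowance. This step belongs to the 67 steps counted.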